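`CC(C)O/[CH:6]=[CH:7]\[CH2:1][O:9][C:4]#[N:2]>>CC(C)O[C@@H:6]([CH:7]=[CH2:1])[N:2]=[C:4]=[O:9]`

`COC(OC)/[CH:6]=[CH:7]\[CH2:1][O:9][C:4]#[N:2]>>COC(OC)[C@@H:6]([CH:7]=[CH2:1])[N:2]=[C:4]=[O:9]`

Read from left to right, both reactions drawn here are of one class: each is a [3,3]-sigmatropic rearrangement of an allylic cyanate or thiocyanate to an isocyanate or isothiocyanate.

Both reactions share one working part: an allylic cyanate. C6 and C7 are joined by a double bond, C7 is bonded to the methylene carbon C1, and C1 carries O9. O9 is bonded to the cyano carbon C4, and N2 sits at the far end of the chain. Two bonds do the real work: N2-C6 forms and O9-C1 breaks. The six atoms N2, C4, O9, C1, C7 and C6 form the ring of the transition state. Around that ring, C7-C6 drops to a single bond, C1-C7 rises to a double bond, C4-O9 rises to a double bond, and N2-C4 goes from a triple to a double bond.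

The one group that is changed sits directly on C6, an atom that gains a bond. In the isopropoxy member, C6 carries an oxygen, and that oxygen carries an isopropyl group. In the dimethoxymethyl member, C6 carries a carbon holding one hydrogen and two methoxy groups. Each product is an isocyanate: N2 is attached to C6, which also holds the changed group, one hydrogen and a vinyl group made of C7 and C1.

For either member a barrier is the height above the reactant at its lowest located minimum; the geometries come from B3LYP-D3(BJ)/def2-SVP for both kinds of energy, the harmonic frequencies from the same level; which barrier is the lower is said only for gaps over 1.0 kcal/mol; every barrier below is computed at B3LYP-D3(BJ)/def2-SVP in the gas phase; a zero-point-corrected energy holds the electronic energy and the zero-point energy of the harmonic vibrations.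

In electronic energy one finds a barrier of 9.3 kcal/mol for the isopropoxy member and of 17.0 kcal/mol for the dimethoxymethyl member; the gap is 7.7 kcal/mol, and the lower barrier is the isopropoxy member's.

In the zero-point-corrected energy, the isopropoxy member has a barrier of 8.1 kcal/mol and the dimethoxymethyl member one of 15.6 kcal/mol; between the two lies a gap of 7.5 kcal/mol, the isopropoxy member being the lower.

With the change of the kind of energy the isopropoxy member's barrier moves by -1.2 kcal/mol and the dimethoxymethyl member's by -1.4 kcal/mol; the dimethoxymethyl member's barrier less the isopropoxy member's makes a gap of +7.7 kcal/mol before the change and of +7.5 kcal/mol after, a move of 0.2 kcal/mol.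

Taking the counted pairs of the class together, 206 pairs of 148 reactions, by size, the median move is 1.1 kcal/mol for a barrier and 0.2 kcal/mol for a gap, and eight gaps of ten move by 0.3 kcal/mol or less; where the gap is called in electronic energy, in 141 pairs, the order holds in the zero-point-corrected energy in 138, turns in none and is too close to call in 3; this pair is one of those counted.

For a further pair of this class, the gap in the zero-point-corrected energy is usually found within 0.3 kcal/mol of the gap in electronic energy; the barriers themselves move at least twice as far: 1.1 kcal/mol in the median against 0.2 kcal/mol; none of these numbers says how accurate the harmonic treatment is.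

For this pair the gap's move is 0.2 kcal/mol: within the 0.3 kcal/mol of eight in ten; the isopropoxy member has the lower barrier in electronic energy and in the zero-point-corrected energy alike: the order holds.

How often such an estimate holds was counted on some computed cases of the class; for further cases it may hold less often.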